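`C[Si](C)(C)O[C:3]1=[C:9](C)[CH2:4][O:7][C:5](=O)[CH2:8]1>>C[Si](C)(C)O[C:3]([C:9](C)=[CH2:4])=[CH2:8].O=[C:5]=[O:7]`

`CC(=O)O[C:3]1=[C:9](C)[CH2:4][O:7][C:5](=O)[CH2:8]1>>CC(=O)O[C:3]([C:9](C)=[CH2:4])=[CH2:8].O=[C:5]=[O:7]`

Read from left to right, both reactions drawn here are of one class: each is a retro-hetero-Diels-Alder loss of carbon dioxide from a 3,6-dihydro-2-pyranone to a diene.

The trimethylsiloxy member and the acetoxy member share one ring of six atoms, which runs C3, C9, C4, O7, C5, C8 and closes back on C3. C3 and C9 are joined by the ring's carbon-carbon double bond, and C9 bears a methyl group. C4 and C8 are methylene carbons. C5 is a carbonyl carbon, bonded to the ring oxygen O7 and to an oxygen outside the ring. In both reactions two ring bonds break, C8-C5 and C4-O7. C8-C3 rises to a double bond, C9-C4 rises to a double bond, O7-C5 rises to a double bond, and C3-C9 drops to a single bond. One product of each reaction is carbon dioxide, made of C5, O7 and the carbonyl oxygen. The other is a diene with the chain C8, C3, C9, C4, methylene ends at C8 and C4, and the methyl group on C9. The one group that is changed is the substituent on C3, attached through an oxygen atom: trimethylsiloxy in the trimethylsiloxy member, acetoxy in the acetoxy member. C3 keeps its three neighbours, and it stands next to C8, whose bond to C5 breaks.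

Each structure is the one optimised at B3LYP-D3(BJ)/def2-SVP, whatever the level of its energy; a gap is called only where it is larger than 1.0 kcal/mol; either member's barrier starts from the reactant at its lowest located minimum; every barrier below is an electronic energy in the gas phase.

The trimethylsiloxy member comes to a barrier of 28.8 kcal/mol at B3LYP-D3(BJ)/def2-SVP, the acetoxy member to one of 39.4 kcal/mol: the trimethylsiloxy member has the lower one, by 10.6 kcal/mol.

At ωB97M-V/def2-TZVP, the trimethylsiloxy member has a barrier of 34.5 kcal/mol and the acetoxy member one of 44.5 kcal/mol; the gap is 10.0 kcal/mol, and the lower barrier is the trimethylsiloxy member's.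

The change from B3LYP-D3(BJ)/def2-SVP to ωB97M-V/def2-TZVP moves the trimethylsiloxy member's barrier by +5.7 kcal/mol and the acetoxy member's by +5.1 kcal/mol; the gap, the acetoxy member's barrier less the trimethylsiloxy member's, goes from +10.6 kcal/mol to +10.0 kcal/mol: a move of 0.6 kcal/mol.

For the 387 pairs counted in this class, which 306 reactions make up, the sizes of the moves have these medians: 5.7 kcal/mol for a barrier, 0.6 kcal/mol for a gap; for eight of ten gaps the move is 1.3 kcal/mol or less; the order that is called at B3LYP-D3(BJ)/def2-SVP, in 267 pairs, stands at ωB97M-V/def2-TZVP in 226, is turned round in none and is too close to call in 41; this pair is one of those counted.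

If a further pair of this class is in question, what the gap is at B3LYP-D3(BJ)/def2-SVP serves as the estimate at ωB97M-V/def2-TZVP, and 1.3 kcal/mol is what eight of ten keep within; against a gap's 0.6 kcal/mol, a barrier's own median move is 5.7 kcal/mol: twice as much or more; none of these numbers says how accurate either level is.

Here the gap moves by 0.6 kcal/mol and so lies within the 1.3 kcal/mol that eight of ten keep; the order of the two holds, with the trimethylsiloxy member the lower at B3LYP-D3(BJ)/def2-SVP as at ωB97M-V/def2-TZVP.

How often such an estimate holds was counted on some computed cases of the class; for further cases it may hold less often.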